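I start with what is drawn. `CC[N+:2](=[CH2:1])[O-:6].CCC[C:3]#[C:9]C>>CCC[C:3]1=[C:9](C)[O:6][N:2](CC)[CH2:1]1` C1 is a methylene end with two hydrogens and no other group. It sits on N2, which carries an ethyl group, bears the formal plus charge and holds O6, the atom with the formal minus charge. On the alkyne, C3 carries a propyl chain and C9 a methyl group. Now the bonds. C1-C3 forms. O6-C9 forms. C1-N2 drops to a single bond. C3-C9 is drawn triple on the left and double on the right. The drawn product closes a ring of five atoms: C1, N2, O6, C9 and C3. So much for the drawing.

The step drawn here, read from left to right, is a 1,3-dipolar cycloaddition of a nitrone to an alkyne.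

At the saddle point the reacting atoms form a ring of five atoms. That saddle point and the minima on both sides were optimised at B3LYP-D3(BJ)/def2-SVP. Every other level I meet here is a single point on those geometries. So I have questions. How high is the barrier at the geometry's own level? What does the reaction energy come to? And how far does each number differ at the other levels?

The setting, unless another is named: electronic energy, B3LYP-D3(BJ)/def2-SVP, the gas phase, with a barrier measured from the separated molecules. The calculation gives a barrier of 10.4 kcal/mol above the separated molecules, in electronic energy at B3LYP-D3(BJ)/def2-SVP in the gas phase. For the whole step I have a reaction energy of -49.1 kcal/mol between the separate, relaxed molecules of the two sides, in electronic energy at B3LYP-D3(BJ)/def2-SVP in the gas phase. Those are my two reference numbers.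

Now one change only: the basis set. I go to B3LYP-D3(BJ)/6-31G(d). What does the barrier come to there? This single point yields a barrier of 9.7 kcal/mol above the separated molecules, in electronic energy at B3LYP-D3(BJ)/6-31G(d)//B3LYP-D3(BJ)/def2-SVP in the gas phase. For the step as a whole it has a reaction energy of -51.1 kcal/mol between the separate, relaxed molecules of the two sides, in electronic energy at B3LYP-D3(BJ)/6-31G(d)//B3LYP-D3(BJ)/def2-SVP in the gas phase. From B3LYP-D3(BJ)/def2-SVP to B3LYP-D3(BJ)/6-31G(d)//B3LYP-D3(BJ)/def2-SVP the barrier, counted from the separated molecules, moves by 0.7 kcal/mol: the two values count as about the same; both barriers are in electronic energy in the gas phase.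

I note that and go on. Now a different functional name and a different basis set: PBE0-D3(BJ)/def2-TZVP. Which barrier comes out? The calculation now arrives at a barrier of 13.0 kcal/mol above the separated molecules, in electronic energy at PBE0-D3(BJ)/def2-TZVP//B3LYP-D3(BJ)/def2-SVP in the gas phase. The whole step stands at a reaction energy of -50.8 kcal/mol between the separate, relaxed molecules of the two sides, in electronic energy at PBE0-D3(BJ)/def2-TZVP//B3LYP-D3(BJ)/def2-SVP in the gas phase. From B3LYP-D3(BJ)/def2-SVP to PBE0-D3(BJ)/def2-TZVP//B3LYP-D3(BJ)/def2-SVP the barrier, counted from the separated molecules, rises by 2.6 kcal/mol; both barriers are in electronic energy in the gas phase.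

One level remains: M06-2X/def2-TZVP. What does it give? Here I get a barrier of 16.6 kcal/mol above the separated molecules, in electronic energy at M06-2X/def2-TZVP//B3LYP-D3(BJ)/def2-SVP in the gas phase. The step as a whole comes to a reaction energy of -47.0 kcal/mol between the separate, relaxed molecules of the two sides, in electronic energy at M06-2X/def2-TZVP//B3LYP-D3(BJ)/def2-SVP in the gas phase. From B3LYP-D3(BJ)/def2-SVP to M06-2X/def2-TZVP//B3LYP-D3(BJ)/def2-SVP the barrier, counted from the separated molecules, rises by 6.2 kcal/mol; both barriers are in electronic energy in the gas phase.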